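Notes to self, the step as drawn: `CC(C)(C(F)F)[c:9]1[n:4][s:2][c:1](=O)[o:8]1>>CC(C)(C(F)F)[C:9]#[N+:4][S-:2].O=[C:1]=[O:8]`.

At first sight the forecaster reasoned that C9-O8 and S2-C1 would break together. The ring should open into a linear fragment of C9, N4 and S2, and C1 should leave with O8 and the exocyclic oxygen as carbon dioxide.

As drawn, from left to right, this step is a loss of carbon dioxide from a 1,3,4-oxathiazol-2-one to a nitrile sulfide.

Reading the drawing for myself: the ring of the reactant has five atoms. Going round it, C9 joins N4, N4 joins S2, S2 joins C1, C1 joins O8, and O8 closes back to C9. C1 also carries the exocyclic oxygen as a carbonyl, and C9 carries a quaternary carbon with two methyl groups and a difluoromethyl group. Two bonds break, C9-O8 and S2-C1. On the right of the arrow, C9 and N4 are drawn with a triple bond, with a positive charge on N4 and a negative one on S2, and carbon dioxide is a separate molecule.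

Back to the forecaster's line of thought. Stretching C9-O8 should let C9 slide toward a triple bond to N4, and that should push electron density through N4 onto S2 and loosen S2-C1. The forecaster argued that S2-C1 would start longer and softer, and that it should be the longer of the two at the transition state. The forecaster reasoned that the barrier should pay for two broken bonds and for the lost stabilisation of the ring. The forecaster judged the overall step to be close to thermoneutral or mildly endothermic, and it concluded that the transition state should sit in the middle of the path.

Now the calculation. Energies are given in electronic energy at ωB97M-V/def2-TZVP//B3LYP-D3(BJ)/def2-SVP in the gas phase, unless something else is named, and a barrier is counted from the reactant at its lowest located minimum.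

The climb comes out as a barrier in electronic energy above the reactant at its lowest located minimum at ωB97M-V/def2-TZVP//B3LYP-D3(BJ)/def2-SVP in the gas phase that comes to 39.6 kcal/mol. The blind forecast of 33.0 kcal/mol for the barrier in electronic energy above the reactant at its lowest located minimum at ωB97M-V/def2-TZVP//B3LYP-D3(BJ)/def2-SVP in the gas phase was 6.6 kcal/mol too low. For the whole step, the calculation has a 23.3 kcal/mol reaction energy in electronic energy between the separate, relaxed molecules of the two sides at ωB97M-V/def2-TZVP//B3LYP-D3(BJ)/def2-SVP in the gas phase. At this level the step is more endothermic than the forecaster judged it to be.

Then the geometry. The carbon-oxygen bond of the ring starts from C9-O8 at 1.37 Å at the reactant end of the path and reaches C9-O8 at 2.07 Å at the transition state. The forecast of 1.95 Å for C9-O8 was 0.12 Å too short, which counts as a hit. The sulfur-carbon bond runs from S2-C1 at 1.79 Å at the reactant end of the path to S2-C1 at 2.18 Å at the transition state. For the sulfur side, the forecast of 2.30 Å for S2-C1 was 0.12 Å too long, which counts as a hit.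

The charges are IAO charges and the bond orders are of Wiberg's kind, in the IAO basis, at B3LYP-D3(BJ)/def2-SVP.

Charges on the departing unit come next. The optimised structures have a charge of 0.36 e on C1 at the reactant end of the path and a charge of 0.51 e on C1 at the transition state. Its ring oxygen carries a charge of -0.30 e on O8 at the reactant end of the path and a charge of -0.46 e on O8 at the transition state.

How far have the bonds come at the saddle point? The two breaking bonds show a C9-O8 bond order of 0.25 and an S2-C1 bond order of 0.54. The two bonds that stay in place carry a C9-N4 bond order of 2.30 and a C1-O8 bond order of 1.53. C9-O8 has covered 76% of the way to its product bond order, and S2-C1 has covered 49% of the way to its product bond order. On average the two breaking bonds stand at 62% of their change in bond order. The step has a synchronicity of 0.78 at the transition state. C9-O8 is further along than S2-C1 at the transition state, and along the path C9-O8 changes before S2-C1. The path has a single stage.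

The blind forecast that the transition state would be central does not hold: the transition state is late.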